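A: Take the step as drawn: `c1(Cl)cc2c(c(c1)Cl)[C@](c1c(OC[CH:7]=[CH2:1])[c:6]cc(Cl)c1)(O)C(N2)=O>>c1(cc2NC([C@@](c3c4OC[C@H:7]([c:6]4cc(Cl)c3)[CH2:1])(O)c2c(Cl)c1)=O)Cl`. C6 is a ring carbon with an open valence. One neighbour of C6 bears the ether oxygen, and the other neighbour bears a hydrogen. The next ring carbon on that side holds a chlorine.

B: And the other partner in the new bond?

A: The ether oxygen carries a methylene group, and that group is joined to C7. C7 bears one hydrogen and is doubly bonded to C1, which carries two hydrogens. The oxygen-bearing carbon also has a second neighbour in the ring, and that one holds the hydroxy-bearing carbon of a dichlorinated oxindole.

B: Which bonds change?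

A: C7-C6 forms, and C1-C7 turns into a single bond. In the product, C1 is a methylene end with the open valence. C6, C7, the methylene group, the oxygen and the oxygen-bearing carbon make up the new ring. In kind, the step is an attack of an aryl radical on an allyl group that closes a five-membered ring.

B: How close are C6 and C7 at the saddle, and how much has the double bond stretched there?

A: The optimised structure shows C7-C6 of length 2.31 Å at the saddle and C1-C7 at 1.34 Å in the transition structure. For comparison, the allyl group of the reactant has C1-C7 of length 1.32 Å at the start of the path. The closed ring shows C7-C6 at 1.52 Å at the product end of the path and C1-C7 at 1.48 Å at the end of the path.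

B: How high is the climb, and what does the whole step release?

A: For the energies, gas-phase electronic energy is meant, counted from the reactant-side minimum. OrbMol v2 (a neural network potential) gave both energies and geometries. The calculation gives a barrier of 3.4 kcal/mol. The ring closure comes with a reaction energy of -33.5 kcal/mol between the two end minima. The barrier comes from a single starting conformer. The potential aims to copy ωB97M-V in def2-TZVPD.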